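Question: for the step `N=C=[C:2]=[CH2:5].C[CH:8]=[C:6]=[NH:4]>>C[CH:8]([C:2](=C=N)[CH3:5])[C:6]#[N:4]`, how high is the barrier, how long are the two new bonds at the saddle point, and where on the path does the saddle point lie?

The forecaster could see the drawn structures, the list of bonds that change, the level and the medium; it saw no energy, no length and no bond order from the calculation. To name the molecules: partner A is `C[CH:8]=[C:6]=[NH:4]`, which bears N4, C6, C8 and H4, and partner B is `[CH2:5]=[C:2]=C=N`, which bears C2 and C5. As drawn, C8-C2 forms, H4-C5 forms and N4-H4 breaks. The product carries a cyano group at C6 and a methyl group at C5. The reacting atoms C8, C6, N4, H4, C5 and C2 close a ring of six atoms at the transition state.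

The forecaster pictured a group transfer of the ene type, with partner A as the ene and partner B as the enophile. It reasoned that turning partner A into a nitrile would release a great deal of energy, and that partner B would also gain by giving up a cumulated double bond. The step was therefore expected to be strongly exothermic, so the transition state should lie early. The forecaster thought that the methyl group on C8 would hamper the approach a little, but it judged the central carbon C2 to be exposed and reactive. It argued that an ene reaction with an acidic hydrogen on a heteroatom should be easier than an all-carbon one, and it guessed its barrier from that. The new carbon-carbon bond was expected to remain long at the saddle point. The hydrogen was expected to stand roughly midway in its transfer.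

Now the geometry of the saddle point. For the hydrogen in flight the optimised structure has an H4-C5 distance of 1.44 Å at the transition state, beside an N4-H4 distance of 1.24 Å. The forecast of 1.52 Å for H4-C5 came out 0.08 Å too long, which counts as a hit. Between the two carbon atoms the calculation finds a C8-C2 distance of 2.49 Å. On this distance, the forecast of 2.25 Å for C8-C2 came out 0.24 Å too short.

Next comes the question of how far the bonds have changed. A word on the measure: the bond orders are of Wiberg's kind, in the IAO basis, at B3LYP-D3(BJ)/def2-SVP. By this measure N4-H4 has made 43% of its change in bond order at the transition state, H4-C5 has made 38% of its change in bond order, and C8-C2 has made 24% of its change in bond order. Over all of them, the three forming and breaking bonds have made 35% of their change in bond order on average. As to the place of the saddle point on the path, the blind forecast that the transition state would be early holds: the transition state is early.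

The energy remains. By convention, barriers are counted from the separated molecules; unless something else is named they are given in electronic energy, in the gas phase, at ωB97M-V/def2-TZVP//B3LYP-D3(BJ)/def2-SVP. On fixed geometries, keeping the structures of the saddle point and of the minima on both sides as B3LYP-D3(BJ)/def2-SVP gave them, the barrier in electronic energy above the separated molecules in the gas phase is 8.6 kcal/mol at B3LYP-D3(BJ)/def2-SVP, 14.1 kcal/mol at M06-2X/def2-TZVP and 15.1 kcal/mol at ωB97M-V/def2-TZVP. The blind forecast of 19.0 kcal/mol for the barrier in electronic energy above the separated molecules at ωB97M-V/def2-TZVP//B3LYP-D3(BJ)/def2-SVP in the gas phase came out 3.9 kcal/mol too high.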